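The bonds to make in `COC(=O)C[N+:2](=[CH2:6])[O-:7].C/[CH:1]=[CH:8]/C=O>>COC(=O)C[N:2]1[CH2:6][C@H:1](C)[C@@H:8](C=O)[O:7]1` are C6-C1 and O7-C8. The step drawn here, read from left to right, is a 1,3-dipolar cycloaddition of a nitrone to an alkene.

On the left stands the nitrone `[CH2:6]=[N+:2]([O-:7])CC(=O)OC`. Its C6 is a methylene end, double-bonded to N2. N2 carries the formal plus charge and O7 the formal minus charge, and the third group on N2 is a methylene bearing a methyl ester. The alkene partner `C/[CH:1]=[CH:8]/C=O` is crotonaldehyde, drawn trans: C1 bears a methyl group and one hydrogen, and C8 bears the formyl group and one hydrogen. On the right stands one molecule, `COC(=O)C[N:2]1[CH2:6][C@H:1](C)[C@@H:8](C=O)[O:7]1`, an isoxazolidine: a saturated five-membered ring running N2, C6, C1, C8, O7 and back to N2. C6-N2 drops to a single bond, and C1-C8 drops to a single bond. No atom leaves either molecule, and the product has no formal charges on N2 or O7. The ring carbons C1 and C8 are stereocentres in the product, C1 with its methyl group and C8, bonded to the ring oxygen O7, with its formyl group.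

Both levels are run on one set of geometries, from B3LYP-D3(BJ)/def2-SVP; the comparison is of electronic energies in the gas phase; by reaction energy is meant the difference between the separate, relaxed molecules of the two sides. This step's reaction energy reads -31.0 kcal/mol at M06-2X/def2-TZVP and -32.2 kcal/mol at ωB97M-V/def2-TZVP; that is a shift of -1.2 kcal/mol. Among the 482 steps counted for this class, the median shift is -1.6 kcal/mol and eight of ten fall between -2.5 kcal/mol and -0.8 kcal/mol; this step, one of those counted, lies inside that span. Given a further step of the class, take 1.6 kcal/mol off the value at M06-2X/def2-TZVP, and the result estimates its reaction energy at ωB97M-V/def2-TZVP, give or take 0.9 kcal/mol, as far as that span reaches from the median; that margin is on the change of level alone. On this step: -31.0 kcal/mol less 1.6 kcal/mol gives -32.6 kcal/mol, against -32.2 kcal/mol at ωB97M-V/def2-TZVP; 0.4 kcal/mol apart, inside the margin.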